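`C=CC[N:5]=[N+:6]=[N-:3].C[C:2]#[C:9]Br>>C=CC[n:5]1[n:6][n:3][c:2](C)[c:9]1Br`

`CC(C)(C)[N:5]=[N+:6]=[N-:3].C[C:2]#[C:9]Br>>CC(C)(C)[n:5]1[n:6][n:3][c:2](C)[c:9]1Br`

The pair shown is made of two reactions of a single class: from left to right as drawn, a 1,3-dipolar cycloaddition of an azide to an alkyne each time.

The allyl member and the tert-butyl member share one partner on the left-hand side: an alkyne with a triple bond between C9 and C2, bromine on C9 and a methyl group on C2. The other partner in each case is an organic azide, a straight chain of the nitrogens N5, N6 and N3, drawn with double bonds N5-N6 and N6-N3 and with formal charges on N6 and N3. On the right-hand side of each reaction stands one molecule, with a ring of five atoms: N5, N6, N3, C2 and C9. For both members the right-hand side has two new bonds, N5-C9 and N3-C2, which the left-hand side lacks. The triple bond and the two nitrogen-nitrogen double bonds as drawn are gone: N5-N6, N6-N3 and C9-C2 remain as ring bonds, and the formal charges are gone too. The one group that is changed stands on N5: allyl in the allyl member, tert-butyl in the tert-butyl member. On the left-hand side it is bonded directly to N5, the end of the azide chain; on the right-hand side it is bonded directly to that same atom, now a ring nitrogen that carries the new bond to C9.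

A reaction energy is, for both members, the difference between the separate, relaxed molecules of the two sides, left-hand side subtracted from right-hand side; the reaction energies compared are electronic ones, for the gas phase; reaction energies are ranked with their signs, the more negative being the lower, and not ranked at 1.0 kcal/mol or less apart; the same structures, those optimised at B3LYP-D3(BJ)/def2-SVP, are used at both levels.

For the reaction energy at B3LYP-D3(BJ)/def2-SVP the calculation returns -76.8 kcal/mol for the allyl member and -73.3 kcal/mol for the tert-butyl member; the two differ by 3.5 kcal/mol, with the allyl member the lower.

The allyl member has a reaction energy of -77.4 kcal/mol at ωB97M-V/def2-TZVP, the tert-butyl member one of -73.9 kcal/mol: the allyl member is lower in reaction energy by 3.5 kcal/mol.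

The difference, the tert-butyl member's reaction energy less the allyl member's, is itself a reaction energy: that of a formal exchange, the tert-butyl member's reaction run forwards and the allyl member's run backwards.

As the level changes, the allyl member's reaction energy shifts by -0.6 kcal/mol, the tert-butyl member's by -0.6 kcal/mol; the difference is +3.5 kcal/mol both times: unchanged to the tenth.

For this class the count runs over 420 pairs, which draw on 327 reactions: by size, reaction energies shift by 0.6 kcal/mol in the median and differences change by 0.4 kcal/mol; eight in ten differences change by no more than 0.8 kcal/mol; of 264 pairs with a lower member at B3LYP-D3(BJ)/def2-SVP, that member is still the lower at ωB97M-V/def2-TZVP in 237, the other one in none, and the call is too close in 27; this pair is part of that count.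

Given a further pair from this class, no correction is applied: the difference at B3LYP-D3(BJ)/def2-SVP is taken over at ωB97M-V/def2-TZVP, and eight times out of ten that misses by 0.8 kcal/mol or less; the lower member stays the lower in 237 of 264 pairs that can be ranked; the 0.4 kcal/mol of a difference compares with 0.6 kcal/mol for a reaction energy on its own: larger, though not double; the counts compare one setting with the other and give no verdict on either level.

The rule holds exactly here: the difference is the same to the tenth at both settings; the ranking is the same both times: the allyl member lies lower at B3LYP-D3(BJ)/def2-SVP and at ωB97M-V/def2-TZVP.

How often such an estimate holds was counted on some computed cases of the class; for further cases it may hold less often.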